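`C/[N+:7]([O-:4])=[CH:2]/c1ccccc1Cl.[CH:5]#[CH:3]>>C[N:7]1[O:4][CH:3]=[CH:5][C@H:2]1c1ccccc1Cl`

`CC(=O)/[CH:2]=[N+:7](/C)[O-:4].[CH:5]#[CH:3]>>CC(=O)[C@@H:2]1[N:7](C)[O:4][CH:3]=[CH:5]1`

Each of the two reactions drawn here, read from left to right, is a 1,3-dipolar cycloaddition of a nitrone to an alkyne.

What stays the same in both reactions is the alkyne, acetylene, with C3 and C5 joined by a triple bond and one hydrogen on each, and the core of the nitrone: C2, with one hydrogen, doubly bonded to N7, and N7 carrying a methyl group and O4. The drawing puts a positive formal charge on N7 and a negative one on O4. In the 2-chlorophenyl member and the acetyl member alike, two new bonds form: C2-C5 and O4-C3. C2-N7 drops to a single bond, and C5-C3 drops to a double bond. No atom leaves either molecule.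

The one group that is changed sits on C2, an atom that gains a bond. In the 2-chlorophenyl member it is a benzene ring joined to C2 through one ring carbon, with chlorine on the neighbouring ring carbon. In the acetyl member it is a carbonyl carbon joined to C2, bearing a methyl group and a doubly bonded oxygen.

Each product is an uncharged five-membered ring running N7, O4, C3, C5, C2 and back to N7, with the methyl group on N7 and the changed group on C2.

For either member a barrier is the height above the separated molecules; gaps of 1.0 kcal/mol or less are left uncalled; the kind of energy and the medium stay the same throughout: electronic energy, in the gas phase; each structure is the one optimised at B3LYP-D3(BJ)/def2-SVP, whatever the level of its energy.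

At B3LYP-D3(BJ)/def2-SVP the barrier is 10.6 kcal/mol for the 2-chlorophenyl member and 8.6 kcal/mol for the acetyl member, a gap of 2.0 kcal/mol with the acetyl member as the lower.

At B3LYP-D3(BJ)/def2-TZVP one finds a barrier of 15.1 kcal/mol for the 2-chlorophenyl member and of 12.3 kcal/mol for the acetyl member; the gap is 2.8 kcal/mol, and the lower barrier is the acetyl member's.

Going from B3LYP-D3(BJ)/def2-SVP to B3LYP-D3(BJ)/def2-TZVP, the barrier of the 2-chlorophenyl member moves by +4.5 kcal/mol, that of the acetyl member by +3.7 kcal/mol; with its sign, as the acetyl member's barrier less the 2-chlorophenyl member's, the gap reads -2.0 kcal/mol and then -2.8 kcal/mol: a move of 0.8 kcal/mol.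

Across 438 counted pairs of 420 reactions in this class, the sizes of the moves have these medians: 4.9 kcal/mol for a barrier, 0.4 kcal/mol for a gap; for eight of ten gaps the move is 0.8 kcal/mol or less; the order that is called at B3LYP-D3(BJ)/def2-SVP, in 285 pairs, stands at B3LYP-D3(BJ)/def2-TZVP in 253, is turned round in none and is too close to call in 32; this pair is among those counted.

Turning to a further pair of the class, the gap at B3LYP-D3(BJ)/def2-TZVP is estimated as the gap at B3LYP-D3(BJ)/def2-SVP, plus or minus 0.8 kcal/mol in eight cases of ten; against a gap's 0.4 kcal/mol, a barrier's own median move is 4.9 kcal/mol: twice as much or more; the 0.8 kcal/mol comes from the spread of the gaps' moves and says nothing of the error of either level.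

The gap of this pair moves by 0.8 kcal/mol, which lies within the 0.8 kcal/mol that covers eight cases of ten; the acetyl member has the lower barrier at B3LYP-D3(BJ)/def2-SVP and at B3LYP-D3(BJ)/def2-TZVP alike: the order holds.

How often such an estimate holds was counted on some computed cases of the class; for further cases it may hold less often.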